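What the forecaster could see: the structures, the bonds that change, the level, the medium and the question asked. What it could not see: any number of the calculation. The step, as drawn: `C[NH:8]/[C:6](=[N:5]\[C:4](N)=[CH2:2])[NH2:9]>>C[NH:8][CH2:2]/[C:4](N)=[N:5]\[C-:6]=[NH2+:9]`.

Reading the left side, N8 carries the methyl group and sits on C6. C6 also bears N9 and is double-bonded to N5. N5 goes on to C4, which carries an amino group and a double bond to the methylene end C2. On the right side N8 sits on C2, and C6 is drawn with a negative formal charge next to a positive N9. So N8 moves along the chain from C6 to C2: N8-C2 forms and N8-C6 breaks. In the same step C6-N9 gains double-bond character, N5-C6 drops to a single bond, C4-N5 rises to a double bond and C4-C2 drops to a single bond.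

Now the forecast. The forecaster reasoned that N8 would have its lone pair tied up in conjugation with C6 and N5, and that pulling it free would cost energy. It reasoned that C2 would be a poor acceptor for a nitrogen nucleophile because the amino group on C4 would make it electron rich. The forecaster judged that the charge pair at C6 and N9 would be far less stable than the neutral guanidine. The forecaster concluded that the barrier would come from two things: a nitrogen attacking an electron-rich carbon, and a neutral conjugated reactant turning into a charge-separated pair. Both costs should make the step strongly uphill, and so the transition state should be late and resemble the product. The forming bond N8-C2 should be close to a stretched single bond, while the breaking bond N8-C6 should be substantially elongated.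

On to the calculation, geometry first. How far has N8 left C6? The starting structure has N8-C6 measuring 1.37 Å at the reactant end of the path, and the optimised saddle point has N8-C6 measuring 1.49 Å at the transition state. The forecast of 2.05 Å for N8-C6 is 0.56 Å longer than the calculated value.

And how close has N8 come to C2? The saddle point puts the new bond at N8-C2 measuring 1.80 Å. The forecast of 1.85 Å for N8-C2 is 0.05 Å longer than the calculated value and counts as a hit. The finished bond has N8-C2 measuring 1.44 Å at the product end of the path. Worth keeping for these notes: N8-C6 at the transition state, 1.49 Å, is shorter than N8-C2, 1.80 Å.

Next, the energy of the step. The level is ωB97M-V/def2-TZVP//B3LYP-D3(BJ)/def2-SVP in the gas phase and the energies are given in electronic energy, unless something else is named; a barrier is counted from the minimum at the reactant end of the path. For the overall step the calculation has a reaction energy of 33.7 kcal/mol in electronic energy between the minima at the two ends of the path at ωB97M-V/def2-TZVP//B3LYP-D3(BJ)/def2-SVP in the gas phase. How high is the saddle point? The computed climb comes to a 74.8 kcal/mol barrier in electronic energy above the minimum at the reactant end of the path at ωB97M-V/def2-TZVP//B3LYP-D3(BJ)/def2-SVP in the gas phase. The blind forecast of 46.0 kcal/mol for the barrier in electronic energy above the minimum at the reactant end of the path at ωB97M-V/def2-TZVP//B3LYP-D3(BJ)/def2-SVP in the gas phase lies 28.8 kcal/mol under the calculated value.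

Last question: what does the transition state look like? The path has a single stage. The bond orders are of Wiberg's kind, in the IAO basis and the charges are IAO charges, at B3LYP-D3(BJ)/def2-SVP.

Charges on the three atoms at the centre of the shift come in pairs. The leaving carbon has a charge of 0.37 e on C6 at the reactant end of the path, then a charge of -0.01 e on C6 at the transition state. The travelling nitrogen goes from a charge of -0.34 e on N8 at the reactant end of the path to a charge of -0.13 e on N8 at the transition state. The methylene end shows a charge of -0.50 e on C2 at the reactant end of the path, then a charge of -0.27 e on C2 at the transition state.

Now the bonds. The two that form and break stand at N8-C2 with a bond order of 0.64 and N8-C6 with a bond order of 0.98. Along the chain the saddle point has C6-N9 with a bond order of 1.06, C4-C2 with a bond order of 1.13 and C4-N5 with a bond order of 1.57. Along the path N8-C2 changes before N8-C6. At the transition state, N8-C2 is further along than N8-C6: N8-C2 has covered 60% of the way to its product bond order at the transition state, and N8-C6 has covered 18% of the way to its product bond order. The two forming and breaking bonds have made 39% of their change in bond order on average. The blind forecast that the transition state would be late does not hold: the saddle point is early.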